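In the diazo compound `CC(=O)[CH:1]=[N+:6]=[N-:5]` the carbon C1 bears an acetyl group and one hydrogen, and it is bonded to N6, which carries the terminal nitrogen N5. In the alkene `C[C:7](C)=[CH2:8]` the two carbons of the double bond are unlike: C7 bears two methyl groups, while C8 is a bare methylene end. A new ring of five atoms can close between the two molecules in two ways, and the two ways differ in which alkene carbon meets which end of the diazo unit.

In the substituted carbon at nitrogen path, `CC(=O)[CH:1]=[N+:6]=[N-:5].C[C:7](C)=[CH2:8]>>CC(=O)[C@@H:1]1[N:6]=[N:5][C:7](C)(C)[CH2:8]1`, C1-C8 forms and N5-C7 forms; the carbon bearing the two methyl groups then stands on N5 in `CC(=O)[C@H]1CC(C)(C)N=N1`. In the substituted carbon at carbon path, `CC(=O)[CH:1]=[N+:6]=[N-:5].C[C:7](C)=[CH2:8]>>CC(=O)[C@H:1]1[N:6]=[N:5][CH2:8][C:7]1(C)C`, C1-C7 forms and N5-C8 forms; the carbon bearing the two methyl groups then stands on C1 in `CC(=O)[C@H:1]1[N:6]=[N:5][CH2:8][C:7]1(C)C`, next to the acetyl group. On either path C8-C7 drops to a single bond, and C1-N6 drops to a single bond.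

The forecaster reasoned that C1 should be the nucleophilic end of the dipole. The forecaster expected the two methyl groups on C7 to push electron density toward C8, and took this, probably mistakenly, to leave the accepting orbital of the alkene largest on C8, though such a push usually leaves that orbital larger on C7. The forecaster argued that the strong new bond from C1 should therefore go to C8, and that the long bond from N5 should reach C7 at little cost from the methyl groups. The other path would ask C1 to form a short bond to C7 with both methyl groups beside it. The forecaster judged that the supposed electronic mismatch and the methyl groups would weigh against that path at once, and that the two effects would reinforce each other. The forecaster expected that the substituted carbon at nitrogen path would have the lower barrier, and that the difference would be clear and more than marginal.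

What follows is electronic energy at ωB97M-V/def2-TZVP on geometries from B3LYP-D3(BJ)/def2-SVP in the gas phase wherever nothing else is named, with each barrier counted from the separated molecules. The blind forecast that the substituted carbon at nitrogen path would have the lower barrier holds: the barrier in electronic energy above the separated molecules at ωB97M-V/def2-TZVP//B3LYP-D3(BJ)/def2-SVP in the gas phase on the substituted carbon at nitrogen path, 20.2 kcal/mol, is lower than that on the substituted carbon at carbon path, 22.2 kcal/mol. Concerning the size of the difference, the blind forecast of 4.0 kcal/mol for the gap by which the substituted carbon at nitrogen path would lie below the other, both barriers taken in electronic energy above the separated molecules at ωB97M-V/def2-TZVP//B3LYP-D3(BJ)/def2-SVP in the gas phase, came out 2.0 kcal/mol too large, which counts as a hit.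

Next come the two saddle points themselves. Both have the reacting atoms in a ring of five atoms, and in both the carbonyl of the acetyl group is s-trans to the reacting C1-N6 double bond. By bond order is meant the Wiberg bond order in the IAO basis, at B3LYP-D3(BJ)/def2-SVP. The optimised structure on the first path has lengths of 2.23 Å for C1-C8 and 2.21 Å for N5-C7 at the transition state of the substituted carbon at nitrogen path, and here C1-C8 and N5-C7 are about equally far along at the transition state of the substituted carbon at nitrogen path. The optimised structure on the second path has lengths of 2.28 Å for C1-C7 and 2.12 Å for N5-C8 at the transition state of the substituted carbon at carbon path, and here N5-C8 and C1-C7 are about equally far along at the transition state of the substituted carbon at carbon path. The forecaster's guess that C1-C7 would be the short bond does not hold, as it is the longer of the two. As for the position of these saddle points along the reaction, the transition state is early in both paths.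

Setting the two paths side by side, the substituted carbon at nitrogen path is favoured over the substituted carbon at carbon path, of the paths computed. In numbers, the barrier in electronic energy above the separated molecules at ωB97M-V/def2-TZVP//B3LYP-D3(BJ)/def2-SVP in the gas phase of the substituted carbon at carbon path lies 2.0 kcal/mol above that of the substituted carbon at nitrogen path. As for the progress of the bonds, the two paths are about the same in the mean share of their change in bond order that the two forming bonds have made and the synchronicity, all at the transition state.

The two ring products differ as well, and on that side of the reaction the reaction energy in electronic energy between the separate, relaxed molecules of the two sides at ωB97M-V/def2-TZVP//B3LYP-D3(BJ)/def2-SVP in the gas phase on the substituted carbon at carbon path, -30.1 kcal/mol, is higher than that on the substituted carbon at nitrogen path, -34.2 kcal/mol. For comparison, the barrier in electronic energy above the separated molecules at B3LYP-D3(BJ)/def2-SVP in the gas phase on the substituted carbon at nitrogen path, 16.3 kcal/mol, is lower than that on the substituted carbon at carbon path, 17.6 kcal/mol.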